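Shown `C(=C)C1=C([C@H](c2ccc(OC)c(OC)c2)OC1)[C:6]([O-:4])=O.[CH3:9][Br:2]>>c1c([C@@H]2OCC(=C2[C:6](=O)[O:4][CH3:9])C=C)ccc(c1OC)OC.[Br-:2]`, the forecaster pictured O4 attacking C9 from the side opposite the bromine. As drawn, the step is an SN2 attack on an alkyl halide by a carboxylate. O4 is a carboxylate oxygen bonded to C6, and C9 is the methyl carbon of the bromomethane, bonded to Br2. The carboxylate is attached to a five-membered ring with one ring oxygen, and that ring also bears a vinyl group and a dimethoxyphenyl group. O4-C9 forms and C9-Br2 breaks, which gives the ester and a bromide ion.

The forecaster reasoned that the methyl carbon was as open as an electrophile could be. The forecaster judged the ring and the dimethoxyphenyl group too remote from C9 to add much. The bare anion should be a strong nucleophile, and bromide should leave readily. The forecaster argued that ion-dipole attraction would bind the pair and put the electronic energy of the saddle point slightly below the separated partners. It expected that attraction to be limited, because the forecaster thought of a carboxylate as delocalized and only moderately basic. The forecaster reasoned that joining two molecules into one would then add a free energy cost at one atmosphere, in lost translational and rotational entropy. That cost should leave the barrier at a positive value.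

The forecaster also expected a clearly downhill step, with a stable bromide ion and a new ester group on the product side. It reasoned that such a step would have a somewhat early transition state. It therefore expected C9-Br2 to be moderately stretched, and it expected O4-C9 to be long compared with the finished ester.

Both energies and geometries stem from OrbMol v2 (a neural network potential). For the energies, gas-phase free energy (298 K, 1 atm, Grimme's treatment of low modes) is meant, measured from the isolated molecules, if nothing else is said. This step has a barrier of 15.1 kcal/mol; the blind guess of 8.0 kcal/mol for the barrier ended up 7.1 kcal/mol too low. The balance between the two sides is a reaction energy of -4.9 kcal/mol, between the isolated, relaxed molecules of the two sides. The barrier belongs to one starting conformer.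

Now the structure of the saddle point. For the bonds, GFN2-xTB gave charges and Wiberg bond orders. The calculation finds O4-C9 with a bond order of 0.33 at the saddle point and C9-Br2 with a bond order of 0.56. The carboxylate group shows C6-O4 with a bond order of 1.38. The substrate has given up charge at the transition state, and the bromomethane has taken up charge at the saddle point.

Next, the bond to bromine. The bromomethane has a C9-Br2 distance of 1.97 Å in the path's first minimum. Beside it stands C9-Br2 at 2.39 Å at the transition state; the forecast of 2.31 Å for C9-Br2 was 0.08 Å too short. The ester has an O4-C9 separation of 1.43 Å at the path's product end. For the attacking oxygen, the optimised structure shows O4-C9 of length 2.01 Å at the saddle point; the forecast of 2.05 Å for O4-C9 turned out 0.04 Å too long. The potential approximates ωB97M-V with def2-TZVPD.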